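Read from the drawn reactant `N[O:1][C:4](=O)[C:5]#[CH:9]`, the reacting atoms are easy to place. O1 is the single-bonded oxygen of an ester group; on its other side it carries an amino group. C4 is the carbonyl carbon, which holds O1, its own doubly bonded oxygen and the alkyne carbon C5. C5 is triply bonded to C9, the terminal carbon with one hydrogen. In the product `N[O:1][CH:9]=[C:5]=[C:4]=O` the aminooxy group stands on C9, and C9, C5, C4 and the carbonyl oxygen make up an unbroken chain of double bonds.

The bookkeeping is read from the two drawings. O1-C9 forms and C4-O1 breaks, so the aminooxy group moves from one end of the three-carbon unit to the other. C5-C9 drops to a double bond, and C4-C5 rises to a double bond. At the saddle point the reacting atoms O1, C4, C5 and C9 form a ring of four atoms. The saddle point and the minima on both sides of it were optimised at B3LYP-D3(BJ)/def2-SVP in the gas phase; every other level treated below is a single point on those geometries.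

What remains open is a matter of numbers. How high is the barrier of this shift? By how much does the number differ when the same structures are evaluated at another level? Does the reaction energy differ as well? On conventions, energies are given in electronic energy at B3LYP-D3(BJ)/def2-SVP in the gas phase, unless something else is named, and a barrier is counted from the minimum at the reactant end of the path.

The shifts come before the absolute values, beginning with the level that shares the basis set of the optimisation. For this saddle point, set against B3LYP-D3(BJ)/def2-SVP, B3LYP/def2-SVP//B3LYP-D3(BJ)/def2-SVP moves the barrier, counted from the minimum at the reactant end of the path, by 0.1 kcal/mol, which counts as about the same, both in electronic energy in the gas phase. Two levels with another basis set remain. As for the former of these, set against B3LYP-D3(BJ)/def2-SVP, M06-2X/def2-TZVP//B3LYP-D3(BJ)/def2-SVP raises the barrier, counted from the minimum at the reactant end of the path, by 7.2 kcal/mol, both in electronic energy in the gas phase. For the other one, set against B3LYP-D3(BJ)/def2-SVP, ωB97M-V/def2-TZVP//B3LYP-D3(BJ)/def2-SVP raises the barrier, counted from the minimum at the reactant end of the path, by 4.3 kcal/mol, both in electronic energy in the gas phase.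

The barriers themselves are given in the same order. In the calculation, the barrier in electronic energy above the minimum at the reactant end of the path in the gas phase, always with the saddle point and the minima on both sides as optimised at B3LYP-D3(BJ)/def2-SVP, comes to 63.5 kcal/mol at B3LYP-D3(BJ)/def2-SVP, 63.7 kcal/mol at B3LYP/def2-SVP, 70.7 kcal/mol at M06-2X/def2-TZVP and 67.9 kcal/mol at ωB97M-V/def2-TZVP.

The reaction energies, from the minima at the two ends of the path, are a separate matter. The geometry's own level yields a reaction energy of 6.2 kcal/mol in electronic energy between the minima at the two ends of the path at B3LYP-D3(BJ)/def2-SVP in the gas phase. The single points on the same structures then provide a reaction energy of 6.1 kcal/mol in electronic energy between the minima at the two ends of the path at B3LYP/def2-SVP//B3LYP-D3(BJ)/def2-SVP in the gas phase. Next in the series is a reaction energy of 11.2 kcal/mol in electronic energy between the minima at the two ends of the path at M06-2X/def2-TZVP//B3LYP-D3(BJ)/def2-SVP in the gas phase. The series closes with a reaction energy of 11.8 kcal/mol in electronic energy between the minima at the two ends of the path at ωB97M-V/def2-TZVP//B3LYP-D3(BJ)/def2-SVP in the gas phase.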